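`C[C:5](/[CH:9]=[C:2](/c1ccc(C#N)cc1)[CH:7]=[CH2:4])=[C:3]=O`

Start with what the drawing shows you. You have an open carbon chain with a ketene at one end and a methylene end at the other. C3 is the ketene carbon: it carries the oxygen by a double bond, and a second double bond ties it to C5. C5 bears a methyl group and is joined to C9, a carbon with one hydrogen. C9 is double-bonded to C2. C2 bears a benzene ring with a cyano group at the ring position opposite the attachment, and it is also joined to C7. C7 is double-bonded to C4, and C4 is the methylene end.

Here is the step as drawn: `C[C:5](/[CH:9]=[C:2](/c1ccc(C#N)cc1)[CH:7]=[CH2:4])=[C:3]=O>>C[C:5]1=[CH:9][C:2](c2ccc(C#N)cc2)=[CH:7][CH2:4][C:3]1=O`. As drawn, from left to right, this step is a six-electron ring closure of a dienylketene to a cyclohexa-2,4-dienone. The product holds a six-membered ring of carbon atoms, with a ketone in it. The methyl group stays on C5, and the aromatic ring stays on C2, on both sides of the arrow.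

Bond orders are Wiberg bond orders in the IAO basis. Now go through the drawing bond by bond. C3-C4 is the one new bond, and it closes the ring. C5-C9 rises to a double bond, and C2-C7 rises to a double bond. C3-C5, C9-C2 and C7-C4 each drop to a single bond. Along the path the bonds change in one stage.

Now you can walk along the path. What follows is electronic energy at B3LYP-D3(BJ)/def2-SVP in the gas phase wherever nothing else is named, with each barrier counted from the minimum at the reactant end of the path. Watch C3-C4 along the way: 25% into the stretch of the path in which the bonds change, the electronic energy at B3LYP-D3(BJ)/def2-SVP in the gas phase stands at 5.5 kcal/mol above the minimum at the reactant end of the path; C3-C4 is 2.37 Å long (bond order 0.15).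

Where does the transition state lie? The transition state lies at 39% of the stretch of the path in which the bonds change. And how high is it? The climb comes out as a barrier in electronic energy above the minimum at the reactant end of the path at B3LYP-D3(BJ)/def2-SVP in the gas phase that comes to 6.4 kcal/mol. Next to it stands a barrier in electronic energy above the minimum at the reactant end of the path at ωB97M-V/def2-TZVP//B3LYP-D3(BJ)/def2-SVP in the gas phase that comes to 10.1 kcal/mol. How far has the bond change come at that saddle point? Judged by how far the bond change has come at the transition state, 25% (under 40% early, over 60% late), the transition state is early; the per cent of the stretch says where it lies on the way, which is another measure.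

Look again at C3-C4: 51% into the stretch of the path in which the bonds change, the electronic energy at B3LYP-D3(BJ)/def2-SVP in the gas phase stands at 4.9 kcal/mol above the minimum at the reactant end of the path; C3-C4 is 2.09 Å long (bond order 0.43). At 51% of that stretch the path is not yet at its end: the energy there lies 37.3 kcal/mol above the minimum at the product end of the path. For the whole step the calculation gives a -32.4 kcal/mol reaction energy in electronic energy between the minima at the two ends of the path at B3LYP-D3(BJ)/def2-SVP in the gas phase.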